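`O=[C:9]1[CH2:6][C:3](Cl)=[C:5](c2ccccc2)[CH2:1][O:2]1>>O=[C:9]=[O:2].Cl[C:3](=[CH2:6])[C:5](c1ccccc1)=[CH2:1]`

`O=[C:9]1[CH2:6][C:3](C(F)(F)F)=[C:5](c2ccccc2)[CH2:1][O:2]1>>O=[C:9]=[O:2].FC(F)(F)[C:3](=[CH2:6])[C:5](c1ccccc1)=[CH2:1]`

One class holds both reactions shown: taken from left to right as drawn, either one is a retro-hetero-Diels-Alder loss of carbon dioxide from a 3,6-dihydro-2-pyranone to a diene.

The chloro member and the trifluoromethyl member each have a single molecule on the left-hand side, a six-membered cyclic ester. Its ring atoms, in sequence, are C9, C6, C3, C5, C1 and O2; C9 carries the carbonyl oxygen, C3 and C5 share a double bond, and C5 carries a phenyl group. Each right-hand side holds two molecules: carbon dioxide, built from C9, O2 and the carbonyl oxygen, and an open-chain diene with the carbon chain C6, C3, C5, C1. For both members, C6-C9 breaks and C1-O2 breaks, and the six ring atoms form no ring on the right-hand side. C6-C3 rises to a double bond, C5-C1 rises to a double bond, O2-C9 rises to a double bond, and C3-C5 drops to a single bond. The one group that is changed stands on C3: a chlorine atom in the chloro member, and in the trifluoromethyl member a trifluoromethyl group bound through its carbon. On the left-hand side C3 is a ring carbon, and on the right-hand side it is an inner carbon of the diene. Its bonds to C6 and C5 are both among those that change. C3 is next to C6, one end of the broken C6-C9, and neither broken bond is a bond of C3 itself.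

The same structures, those optimised at B3LYP-D3(BJ)/def2-SVP, are used at both levels; for both members the reaction energy is taken between the separate, relaxed molecules of the two sides, right-hand side less left-hand side; which member has the lower, that is the more negative, reaction energy is said only for differences above 1.0 kcal/mol; gas phase and electronic energy are common to the four reaction energies.

Taken at M06-2X/def2-TZVP, the reaction energy is 2.1 kcal/mol in the chloro member's case and 0.7 kcal/mol in the trifluoromethyl member's; the trifluoromethyl member's reaction energy is the lower of the two, by 1.4 kcal/mol.

For the reaction energy at ωB97M-V/def2-TZVP the calculation returns 2.2 kcal/mol for the chloro member and 1.4 kcal/mol for the trifluoromethyl member: a difference of 0.8 kcal/mol, too close to call.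

On paper, the trifluoromethyl member's reaction forwards and the chloro member's backwards add up to an exchange, whose energy is the trifluoromethyl member's reaction energy less the chloro member's.

The step from M06-2X/def2-TZVP to ωB97M-V/def2-TZVP changes the reaction energy of the chloro member by +0.1 kcal/mol and that of the trifluoromethyl member by +0.7 kcal/mol; the difference was -1.4 kcal/mol and becomes -0.8 kcal/mol: a change of 0.6 kcal/mol.

Within the class (387 counted pairs from 306 reactions), one reaction energy shifts by 0.3 kcal/mol and a pair's difference by 0.3 kcal/mol (median sizes); in eight pairs out of ten the difference changes by 0.6 kcal/mol at most; for the 272 pairs that can be ranked at M06-2X/def2-TZVP, the ranking at ωB97M-V/def2-TZVP is the same in 255, reversed in none and too close to call in 17; this pair is part of that count.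

For one more pair from the class, the difference at ωB97M-V/def2-TZVP can be put equal to the one at M06-2X/def2-TZVP, a rule that is off by 0.6 kcal/mol or less eight times out of ten; the ranking is kept in 255 of 272 ranked pairs; here the difference is no steadier than a single reaction energy, whose median shift is 0.3 kcal/mol against 0.3 kcal/mol; the 0.6 kcal/mol reflects how the differences scatter, not how accurate either level is.

For this pair the rule is off by 0.6 kcal/mol, a miss within the 0.6 kcal/mol that covers eight pairs in ten; the ranking that can be given at M06-2X/def2-TZVP, with the trifluoromethyl member lower, is too close to call at ωB97M-V/def2-TZVP.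

How often such an estimate holds was counted on some computed cases of the class; for further cases it may hold less often.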